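Groups on and next to the reacting atoms come first, straight off the drawing `COC(=O)[C@@:1]12C[C@H](Br)[C@@H:8]([CH:5]=[CH:2]1)[O:3][C:9]2=O>>COC(=O)[C:1]1=[CH:2][CH:5]=[CH:8][C@@H](Br)C1.O=[C:9]=[O:3]`: C1 carries the ester group and has a methylene neighbour, while C8 carries one hydrogen and has the bromine-bearing carbon as its neighbour. As drawn, from left to right, this step is a retro-Diels-Alder loss of carbon dioxide from the bicyclic adduct of a 2-pyrone and an alkene.

Notes on the reactant: it is a bicycle with C1 and C8 as bridgeheads, joined by three bridges of two atoms each. One bridge is the alkene C2-C5. One is the lactone unit O3-C9, with O3 on C8, C9 on C1 and a carbonyl oxygen on C9. The third is the saturated pair, methylene and bromine-bearing carbon. Two bonds break, C1-C9 and C8-O3, and the lactone bridge leaves as carbon dioxide, `O=[C:9]=[O:3]`, in which O3-C9 rises to a double bond. What is new in the six-membered carbon ring of `COC(=O)[C:1]1=[CH:2][CH:5]=[CH:8][C@@H](Br)C1` is the diene: C1-C2 rises to a double bond, C5-C8 rises to a double bond, and C2-C5 drops to a single bond. The ester group now stands on the diene end C1, and the other end, C8, bears one hydrogen.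

B3LYP-D3(BJ)/def2-SVP, gas phase, for energies, geometries and harmonic frequencies alike; in this class one molecule passes through the saddle point, and both barriers count from the reactant at its lowest located minimum. Vibrations keep half a quantum each even at absolute zero: the zero-point energy; its change on the way to the saddle point goes into the barrier. This step has an electronic barrier of 30.8 kcal/mol; with zero-point energy it stands at 28.2 kcal/mol: a correction of -2.6 kcal/mol. 413 steps of the class are counted: their median correction is -2.6 kcal/mol, and four of five run from -2.7 kcal/mol to -2.4 kcal/mol; this step's correction lies inside that range. The electronic barrier of a further step, lowered by 2.6 kcal/mol, estimates the barrier with zero-point energy; the margin, 0.2 kcal/mol, was enough for at least four in five counted steps. For this step the median correction gives 28.2 kcal/mol, the computed barrier 28.2 kcal/mol: a gap of 0.0 kcal/mol, inside the margin. On the same geometries the more reliable ωB97M-V/def2-TZVP gives this step an electronic barrier of 38.0 kcal/mol.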